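We begin at the reactant end of the path, with every bond of the bicyclic adduct still in place, and we write the step on the board: `COC(=O)[C@:6]12[C@@](C)(C(F)(F)F)C[C@H:5]([CH:7]=[CH:3]1)[O:8][C:9]2=O>>COC(=O)[C:6]1=[CH:3][CH:7]=[CH:5]C[C@]1(C)C(F)(F)F.O=[C:9]=[O:8]`.

The step drawn here, read from left to right, is a retro-Diels-Alder loss of carbon dioxide from the bicyclic adduct of a 2-pyrone and an alkene.

Let us read the left side slowly. C6 carries the ester group and is joined to C3, to C9 and to the carbon bearing the methyl and trifluoromethyl groups. C5 is joined to C7, to O8 and to a methylene carbon. C6 and C5 are the two bridgeheads, and three bridges run between them: C9 with O8, C3 with C7, and the methylene carbon with the carbon bearing the methyl and trifluoromethyl groups. C9 is a carbonyl carbon. C3 and C7 share the one carbon-carbon double bond of the adduct.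

On the right side we find carbon dioxide, which holds C9 and O8, and a six-membered carbon ring with two double bonds. C6 still carries the ester group there.

Two bonds break, C6-C9 and C5-O8. Going by the drawing, C3-C7 drops to a single bond. C6-C3 rises to a double bond, C7-C5 rises to a double bond, and O8-C9 rises to a double bond.

We fix our terms on the board now. Energies are given in electronic energy at B3LYP-D3(BJ)/def2-SVP in the gas phase, unless something else is named, and a barrier is counted from the minimum at the reactant end of the path. Also, the bond orders are of Wiberg's kind, in the IAO basis and the charges are IAO charges.

Let us keep our eyes on C6-C9 and C5-O8. 25% into the stretch of the path in which the bonds change, the electronic energy at B3LYP-D3(BJ)/def2-SVP in the gas phase stands at 21.2 kcal/mol above the minimum at the reactant end of the path; C6-C9 is 1.65 Å long (bond order 0.81), C5-O8 is 1.85 Å long (0.64).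

Where does the transition state lie? The transition state lies at 50% of the stretch of the path in which the bonds change.

How high does it stand? The calculation gives a 30.8 kcal/mol barrier in electronic energy above the minimum at the reactant end of the path at B3LYP-D3(BJ)/def2-SVP in the gas phase. Beside it we write a 37.3 kcal/mol barrier in electronic energy above the minimum at the reactant end of the path at ωB97M-V/def2-TZVP//B3LYP-D3(BJ)/def2-SVP in the gas phase.

The transition state has the s-cis shape: the non-reacting carbonyl group on C6 has its oxygen on the same side of its bond to C6 as the forming double bond C6-C3.

How far have the two breaking bonds come at that point? The two breaking bonds have made 54% of their change in bond order at the transition state, on average: by that measure (under 40% early, over 60% late) it is central; where it lies on the way, in per cent of the stretch, is another measure.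

Do C6-C9 and C5-O8 change together or one after the other? Along the path C6-C9 lags behind C5-O8.

At what point of the stretch is each bond half changed? C5-O8 is half changed at 40% of the stretch of the path in which the bonds change, and C6-C9 is half changed at 55% of that stretch.

We return to C6-C9 and C5-O8 once more. 96% into the stretch of the path in which the bonds change, the electronic energy at B3LYP-D3(BJ)/def2-SVP in the gas phase stands at 9.2 kcal/mol above the minimum at the reactant end of the path; C6-C9 is 2.40 Å long (bond order 0.08), C5-O8 is 2.41 Å long (0.03).

At 96% of that stretch the path is not yet at its end: the energy there lies 24.0 kcal/mol above the minimum at the product end of the path.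

The step as a whole has a reaction energy in electronic energy between the minima at the two ends of the path at B3LYP-D3(BJ)/def2-SVP in the gas phase that comes to -14.8 kcal/mol.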